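Look at the step as drawn: `C[C@:9]1([CH:1]=O)[CH:4]=[CH:6][CH:3]=[C:7]1c1ccccn1>>C[C:9]1=[CH:4][CH:6]=[CH:3][C@@:7]1(c1ccccn1)[CH:1]=O`. What sits on the atoms that matter? C9 is a ring carbon with no hydrogen, and besides its two ring bonds it carries a methyl group and a formyl group, whose carbon is C1. Right next to it in the ring stands C7, which carries a pyridine ring, attached through the carbon beside the nitrogen. The other ring neighbour of C9 is C4, which bears a hydrogen. The carbocycle has five atoms: C9, C4, C6, C3 and C7. On the left of the arrow it has two double bonds, C6-C4 and C7-C3.

Now compare the right side of the arrow. Where has the formyl group gone? C1-C9 breaks and C1-C7 forms, so C7 now holds the formyl group and the pyridine ring, and C9 keeps its methyl group. In the ring, C9-C4 rises to a double bond, C3-C6 rises to a double bond, C7-C3 drops to a single bond and C6-C4 drops to a single bond. The step drawn here, read from left to right, is a [1,5]-sigmatropic shift of an acyl group around a cyclopentadiene ring.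

How high is the barrier to this shift, and what happens to that number from one level to another? Those are the two open questions. You need to know where the structures come from: the saddle point and the minima on both sides were optimised at B3LYP-D3(BJ)/def2-SVP, and every other level you meet here is a single point on those geometries. The level is B3LYP-D3(BJ)/def2-SVP in the gas phase, the energies are given in electronic energy and a barrier is counted from the reactant at its lowest located minimum, unless something else is named.

Take the shifts, and begin with the name closest to the geometry's own level. Set against B3LYP-D3(BJ)/def2-SVP, B3LYP/6-31G(d)//B3LYP-D3(BJ)/def2-SVP moves the barrier, counted from the reactant at its lowest located minimum, by 0.3 kcal/mol: the two values count as about the same; both barriers are in electronic energy in the gas phase. Next, keep the basis set of the geometry's own level and change the functional. Set against B3LYP-D3(BJ)/def2-SVP, PBE0-D3(BJ)/def2-SVP//B3LYP-D3(BJ)/def2-SVP lowers the barrier, counted from the reactant at its lowest located minimum, by 2.0 kcal/mol; both barriers are in electronic energy in the gas phase. The third single point brings another functional and another basis set. Set against B3LYP-D3(BJ)/def2-SVP, ωB97X-D/def2-TZVP//B3LYP-D3(BJ)/def2-SVP moves the barrier, counted from the reactant at its lowest located minimum, by 0.6 kcal/mol: the two values count as about the same; both barriers are in electronic energy in the gas phase.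

And the barriers themselves? Keeping the structures of the saddle point and of the minima on both sides as B3LYP-D3(BJ)/def2-SVP gave them, the barrier in electronic energy above the reactant at its lowest located minimum in the gas phase is 17.8 kcal/mol at B3LYP-D3(BJ)/def2-SVP, 18.1 kcal/mol at B3LYP/6-31G(d), 15.8 kcal/mol at PBE0-D3(BJ)/def2-SVP and 18.4 kcal/mol at ωB97X-D/def2-TZVP.

Now turn to the far end of the path. What separates the product from the reactant? The geometry's own level assigns a reaction energy of 5.9 kcal/mol at B3LYP-D3(BJ)/def2-SVP in the gas phase, in electronic energy, between the reactant and the product, each at its lowest located minimum. Keep the same order of levels from here. Next comes a reaction energy of 6.6 kcal/mol at B3LYP/6-31G(d)//B3LYP-D3(BJ)/def2-SVP in the gas phase, in electronic energy, between the reactant and the product, each at its lowest located minimum. The following single point yields a reaction energy of 5.6 kcal/mol at PBE0-D3(BJ)/def2-SVP//B3LYP-D3(BJ)/def2-SVP in the gas phase, in electronic energy, between the reactant and the product, each at its lowest located minimum. The series closes with a reaction energy of 4.8 kcal/mol at ωB97X-D/def2-TZVP//B3LYP-D3(BJ)/def2-SVP in the gas phase, in electronic energy, between the reactant and the product, each at its lowest located minimum.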